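The diene `Cl[C:9]([CH:4]=[CH2:1])=[CH2:6]` carries a chlorine on C9, an inner carbon. The methylene end C6 is bonded directly to C9, while the methylene end C1 is bonded to C4, the other inner carbon. The aldehyde `c1cc(C[CH:3]=[O:2])ccn1` has one hydrogen on its carbonyl carbon C3, along with a methylene group that links C3 to a pyridine ring at the ring carbon opposite the nitrogen. The product is `Cl[C:9]1=[CH:4][CH2:1][O:2][C@H:3](Cc2ccncc2)[CH2:6]1`, a six-membered ring that holds the oxygen O2 and keeps the chlorine on C9. Two bonds form, C6-C3 and C1-O2. C3-O2 drops to a single bond. C6-C9 and C4-C1 each drop to a single bond, and C9-C4 rises to a double bond.

The step drawn here, read from left to right, is a hetero-Diels-Alder reaction of a diene with a heterodienophile.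

The forecaster reasoned that the aldehyde carried no activating group. It expected a carbonyl to be a poor partner for a neutral diene because its carbon-oxygen pi bond should be strong. The forecaster judged that the chlorine would not help the pairing of the two partners. From these points one would expect a difficult step. The forecaster reasoned that exchanging two pi bonds for two new sigma bonds would release energy, but that the strong carbon-oxygen pi bond should keep the release short of that of an all-carbon analogue.

In the calculation the transition state is exo, and its reacting atoms form a ring of six atoms. For the energies of this saddle point, what follows is electronic energy at ωB97M-V/def2-TZVP on geometries from B3LYP-D3(BJ)/def2-SVP in the gas phase, with each barrier counted from the separated molecules, wherever nothing else is named. The climb from the two reactants comes out as a 22.9 kcal/mol barrier at ωB97M-V/def2-TZVP//B3LYP-D3(BJ)/def2-SVP in the gas phase, in electronic energy, above the separated molecules. On the height of this saddle point, the blind forecast of 28.0 kcal/mol for the barrier in electronic energy above the separated molecules at ωB97M-V/def2-TZVP//B3LYP-D3(BJ)/def2-SVP in the gas phase was 5.1 kcal/mol too high.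

That figure belongs to one kind of energy among several. Zero-point energy is the vibrational energy that a molecule retains even in its lowest vibrational state. With that term the saddle point stands at a 25.2 kcal/mol barrier at ωB97M-V/def2-TZVP//B3LYP-D3(BJ)/def2-SVP in the gas phase, in electronic energy with zero-point energy, above the separated molecules. Next comes a 24.3 kcal/mol barrier at ωB97M-V/def2-TZVP//B3LYP-D3(BJ)/def2-SVP in the gas phase, in enthalpy, above the separated molecules. The step to free energy brings a 38.8 kcal/mol barrier at ωB97M-V/def2-TZVP//B3LYP-D3(BJ)/def2-SVP in the gas phase, in free energy (harmonic, 1 atm), above the separated molecules. A different treatment of the low modes brings a 39.5 kcal/mol barrier at ωB97M-V/def2-TZVP//B3LYP-D3(BJ)/def2-SVP in the gas phase, in free energy (low modes after Grimme, 1 atm), above the separated molecules. A change of standard state gives a 36.9 kcal/mol barrier at ωB97M-V/def2-TZVP//B3LYP-D3(BJ)/def2-SVP in the gas phase, in free energy (harmonic, 1 M), above the separated molecules, and for the other treatment a 37.7 kcal/mol barrier at ωB97M-V/def2-TZVP//B3LYP-D3(BJ)/def2-SVP in the gas phase, in free energy (low modes after Grimme, 1 M), above the separated molecules.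

The start of the count is a choice as well. The two molecules also form a complex, and that minimum is a starting point of its own. The same saddle point then carries a 27.5 kcal/mol barrier at ωB97M-V/def2-TZVP//B3LYP-D3(BJ)/def2-SVP in the gas phase, in electronic energy, above the complex of the two partners. This zero also gives a 30.9 kcal/mol barrier at ωB97M-V/def2-TZVP//B3LYP-D3(BJ)/def2-SVP in the gas phase, in free energy (low modes after Grimme, 1 atm), above the complex of the two partners.

What remains is where the step leads. The path ends with a reaction energy of -22.9 kcal/mol at B3LYP-D3(BJ)/def2-SVP in the gas phase, in electronic energy, between the minima at the two ends of the path. It also carries a reaction energy of -25.6 kcal/mol at ωB97M-V/def2-TZVP//B3LYP-D3(BJ)/def2-SVP in the gas phase, in electronic energy, between the minima at the two ends of the path. The step has a reaction energy of -30.2 kcal/mol at ωB97M-V/def2-TZVP//B3LYP-D3(BJ)/def2-SVP in the gas phase, in electronic energy, between the separate, relaxed molecules of the two sides. The blind forecast of -20.0 kcal/mol for the reaction energy in electronic energy between the separate, relaxed molecules of the two sides at ωB97M-V/def2-TZVP//B3LYP-D3(BJ)/def2-SVP in the gas phase was 10.2 kcal/mol too high.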